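Let us start with what stands on the board. The nitrile oxide `COc1ccccc1[C:6]#[N+:4][O-:1]` has C6 bonded directly to a benzene ring, and the ring carbon next to that attachment carries a methoxy group. N4 bears the formal positive charge and O1 the negative one. The partner `C1[CH:8]=[CH:2]1` is a ring of three carbons, with C8 and C2 as its alkene carbons, each holding one hydrogen and both tied to the same methylene carbon. In the product `COc1ccccc1[C:6]1=[N:4][O:1][C@@H:2]2C[C@H:8]12` the C6-C8 bond forms and the O1-C2 bond forms. The triple bond C6-N4 drops to a double bond, and C8-C2 drops to a single bond. At the saddle point the reacting atoms form a ring of five atoms.

What would one say before any number? The forecaster reasoned that the small-ring alkene should need only slight reshaping on the way to the product, so it expected a barrier below that of an ordinary alkene. It thought that the aryl group would stabilise the dipole somewhat and that the methoxy group would change things only slightly. For the reaction energy the forecaster argued that two pi bonds would be traded for two sigma bonds, and that opening the three-ring double bond should add to the release.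

Now we need a convention: unless something else is named, an energy here is an electronic energy at ωB97M-V/def2-TZVP on geometries from B3LYP-D3(BJ)/def2-SVP in the gas phase, and a barrier is counted from the separated molecules. For our saddle point the calculation gives a barrier in electronic energy above the separated molecules at ωB97M-V/def2-TZVP//B3LYP-D3(BJ)/def2-SVP in the gas phase that comes to 9.7 kcal/mol. On that height, the blind forecast of 7.0 kcal/mol for the barrier in electronic energy above the separated molecules at ωB97M-V/def2-TZVP//B3LYP-D3(BJ)/def2-SVP in the gas phase was 2.7 kcal/mol too low. The blind forecast of -62.0 kcal/mol for the reaction energy in electronic energy between the separate, relaxed molecules of the two sides at ωB97M-V/def2-TZVP//B3LYP-D3(BJ)/def2-SVP in the gas phase was 11.7 kcal/mol too high.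

We now walk through the kinds of energy. With the vibrational ground level included, going from electronic energy to electronic energy with zero-point energy at B3LYP-D3(BJ)/def2-SVP in the gas phase moves the barrier, counted from the separated molecules, by 0.8 kcal/mol, which counts as about the same. With the thermal terms included as well, going from electronic energy to enthalpy at B3LYP-D3(BJ)/def2-SVP in the gas phase moves the barrier, counted from the separated molecules, by 0.3 kcal/mol, which counts as about the same. The free energy is another matter: going from electronic energy to free energy (harmonic, 1 atm) at B3LYP-D3(BJ)/def2-SVP in the gas phase raises the barrier, counted from the separated molecules, by 12.4 kcal/mol. The standard state is the agreed reference concentration or pressure at which every species is counted. With the low modes treated and that reference chosen, we write down a barrier in free energy (low modes after Grimme, 1 M) above the separated molecules at ωB97M-V/def2-TZVP//B3LYP-D3(BJ)/def2-SVP in the gas phase that comes to 20.7 kcal/mol.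

Finally, from where do we count? The two partners can form a complex on their way to the saddle point, and from that zero we find a barrier in electronic energy above the complex of the two partners at ωB97M-V/def2-TZVP//B3LYP-D3(BJ)/def2-SVP in the gas phase that comes to 13.4 kcal/mol.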